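`CCC(=O)[C:2]1=[CH:1][C:8](=O)[C@@H:9]1Cl`

A chlorine sits on C9, and the neighbouring ring carbon C8 is a carbonyl carbon. On the other side of C9 stands C2, which carries a propanoyl group and is double-bonded to C1. C1 in turn is joined to C8. The ring as drawn has four members. The step as drawn is `CCC(=O)[C:2]1=[CH:1][C:8](=O)[C@@H:9]1Cl>>CCC(=O)/[C:2]([CH:1]=[C:8]=O)=[CH:9]\Cl`. As drawn, from left to right, this step is an electrocyclic ring opening of a cyclobutenone to a vinylketene.

Read from the drawing, C8-C9 breaks. C2-C9 rises to a double bond, C8-C1 rises to a double bond, and C1-C2 drops to a single bond. C8 ends up as the central carbon of a ketene, and the chlorine stays on C9.

From these structures the forecaster reasoned that a conrotatory four-electron reorganization would run in a single concerted motion, with one transition state and no intermediate. The forecaster argued that the gain from opening the four-membered ring would roughly offset the loss of the conjugated ring and the cost of a cumulated ketene. Such a balance should put the transition state near the middle of the path. The forecaster judged that a lone-pair donor such as the chlorine on C9 would lower the barrier relative to the unsubstituted ring, and that the conjugating propanoyl group on C2 would trim it further.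

Barriers are counted from the minimum at the reactant end of the path; unless something else is named they are given in electronic energy, in the gas phase, at B3LYP-D3(BJ)/def2-SVP. The bond orders are of Wiberg's kind, in the IAO basis and the charges are IAO charges.

The bond to follow along the path is C8-C9. In the calculation, at 22% of the stretch of the path in which the bonds change the electronic energy at B3LYP-D3(BJ)/def2-SVP in the gas phase is 11.4 kcal/mol above the minimum at the reactant end of the path, with C8-C9 at 1.71 Å (bond order 0.80).

Where does the transition state lie? The transition state lies at 59% of the stretch of the path in which the bonds change. How far has the bond change come there? The blind forecast that the transition state would be central holds: judged by how far the bond change has come at the transition state, 57% (under 40% early, over 60% late), the transition state is central; the per cent of the stretch says where it lies on the way, which is another measure.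

How high is that saddle point? The calculation gives a barrier of 25.5 kcal/mol in electronic energy above the minimum at the reactant end of the path at ωB97M-V/def2-TZVP//B3LYP-D3(BJ)/def2-SVP in the gas phase. The path's own profile has a barrier of 22.0 kcal/mol in electronic energy above the minimum at the reactant end of the path at B3LYP-D3(BJ)/def2-SVP in the gas phase. The blind forecast of 26.0 kcal/mol for the barrier in electronic energy above the minimum at the reactant end of the path at B3LYP-D3(BJ)/def2-SVP in the gas phase was 4.0 kcal/mol too high. As for the shape of the profile, the blind forecast that the path would run in one stage holds: the path runs in one stage.

Beyond the saddle point, C8-C9 is again the bond to read: at 74% of the stretch of the path in which the bonds change the electronic energy at B3LYP-D3(BJ)/def2-SVP in the gas phase is 19.0 kcal/mol above the minimum at the reactant end of the path, with C8-C9 at 2.23 Å (bond order 0.23).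

The point at 74% of that stretch is not the path's end: its energy stands 23.4 kcal/mol above the minimum at the product end of the path. The step has a -4.4 kcal/mol reaction energy in electronic energy between the minima at the two ends of the path at B3LYP-D3(BJ)/def2-SVP in the gas phase.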